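Two bonds are at stake in `Clc1ccc([C@@H:2]([O:7][CH:1]=[CH2:3])[CH:9]=[CH2:5])cc1>>Clc1ccc(/[CH:2]=[CH:9]\[CH2:5][CH2:3][CH:1]=[O:7])cc1`: C3-C5 has to form and O7-C2 has to break. As drawn, from left to right, this step is a Claisen-type [3,3]-sigmatropic rearrangement of an allyl vinyl or allyl aryl ether, sulfide or amine. The starting material is an ether. O7 joins a vinyl group, with C1 double-bonded to the terminal C3, to the benzylic carbon C2. C2 is a stereocentre as drawn: it carries one hydrogen, O7, a phenyl ring with chlorine para to C2, and a second vinyl group, with C9 double-bonded to the terminal C5. On the oxygen side, C1-O7 rises to a double bond and C3-C1 drops to a single bond, and C1 ends up as an aldehyde carbon bearing one hydrogen. On the aryl side, C2-C9 rises to a double bond and C9-C5 drops to a single bond. The product is an open-chain aldehyde with two methylene carbons, C3 and C5, between C1 and the new alkene. That alkene is drawn cis, with the aryl ring on C2 and C5 on C9 on the same side, and C2 is no longer a stereocentre. At the saddle point the reacting atoms form a ring of six atoms, in the chair shape. Barriers are told in electronic energy, at B3LYP-D3(BJ)/def2-SVP; as its zero a barrier has the reactant at its lowest located minimum; the geometries are those optimised in the gas phase, and a solvent model enters by single-point energies on them. This step's barrier stands at 24.9 kcal/mol in the gas phase and at 24.8 kcal/mol in a conductor-like polarizable continuum model of toluene; that makes a shift of -0.1 kcal/mol. In the class as counted, 2,229 steps, the shift of the barrier has -0.6 kcal/mol as its median and -1.1 kcal/mol to -0.1 kcal/mol as the span of eight in ten; this step, itself counted, lies at the upper edge of that span. Turning to a further step of this class, take 0.6 kcal/mol off the value in the gas phase, and the result estimates that step's barrier in the conductor-like model of toluene, in most cases within 0.5 kcal/mol (so far does the span reach from its median); such a margin leaves the continuum model's own error aside; with 0.5 kcal/mol of margin on 0.6 kcal/mol, eight cases of ten share the sign of the shift, while its size runs from -1.1 kcal/mol to -0.1 kcal/mol. Taking this step as the case, 24.9 kcal/mol less 0.6 kcal/mol is 24.3 kcal/mol; computed in the conductor-like model of toluene, the barrier is 24.8 kcal/mol, and that leaves 0.5 kcal/mol, inside the margin; had nothing been taken off, only 0.1 kcal/mol would lie between the two: this step is served better without the rule.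

How often such an estimate holds was counted on some computed cases of the class; for further cases it may hold less often.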